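Both paths start from the same two molecules: the alkyne `CC(C)(C1OCCO1)[C:4]#[CH:9]` and `C[S:8][OH:5]`. In the alkyne, C9 is the end that carries a hydrogen, and C4 is joined to a quaternary carbon that bears two methyl groups and the ring with its two oxygens. In the other molecule, S8 carries a methyl group and O5, and O5 carries H5.

The fork lies in where S8 and H5 go. One way is drawn `CC(C)(C1OCCO1)[C:4]#[CH:9].C[S:8][OH:5]>>CC(C)(C1OCCO1)/[CH:4]=[CH:9]/[S@:8](C)=[O:5]`: C9-S8 forms, C4-H5 forms and O5-H5 breaks. The other is drawn `CC(C)(C1OCCO1)[C:4]#[CH:9].C[S:8][OH:5]>>CC(C)(C1OCCO1)[C:4](=[CH2:9])[S@:8](C)=[O:5]`: C4-S8 forms, C9-H5 forms and O5-H5 breaks. In both products, C4 and C9 are drawn with a double bond between them, and S8 is drawn with a double bond to O5. Call the two the C9 route and the C4 route, after the carbon that receives sulfur. How far have the new bonds come at each transition state, how high is each barrier, and can the two barriers be told apart?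

Take the C9 route. Progress along a bond needs a measure, and the bond orders are of Wiberg's kind, in the IAO basis, at B3LYP-D3(BJ)/def2-SVP. C9-S8 has made 45% of its change in bond order at the transition state of the sulfur at less substituted carbon path, and C4-H5 has made 39% of its change in bond order.

The C4 route poses the same question with the two carbons in swapped roles. C4-S8 has made 43% of its change in bond order at the transition state of the sulfur at more substituted carbon path, and C9-H5 has made 38% of its change in bond order.

How high is each saddle point? Unless something else is named, an energy here is an electronic energy at ωB97M-V/def2-TZVP on geometries from B3LYP-D3(BJ)/def2-SVP in the gas phase and a barrier is counted from the separated molecules. Set side by side, the barrier in electronic energy above the separated molecules at ωB97M-V/def2-TZVP//B3LYP-D3(BJ)/def2-SVP in the gas phase on the sulfur at more substituted carbon path, 12.8 kcal/mol, and that on the sulfur at less substituted carbon path, 13.3 kcal/mol, are about the same.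

Can these two heights separate the routes? As a gap, the barrier in electronic energy above the separated molecules at ωB97M-V/def2-TZVP//B3LYP-D3(BJ)/def2-SVP in the gas phase of the sulfur at less substituted carbon path and that of the sulfur at more substituted carbon path lie 0.5 kcal/mol apart, which counts as about the same. On that gap, the sulfur at more substituted carbon path and the sulfur at less substituted carbon path lie too close to name a winner.

What happens at the transferring hydrogen in each saddle point? On the C9 route, O5-H5 and C4-H5 are about equally far along at the transition state of the sulfur at less substituted carbon path. On the C4 route, C9-H5 and O5-H5 are about equally far along at the transition state of the sulfur at more substituted carbon path. For the two saddle points as wholes, the two paths are about the same in the mean share of their change in bond order that the three forming and breaking bonds have made, the share of its change in bond order that O5-H5 has made and the synchronicity, all at the transition state.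

The routes do end in different molecules, `C[S@](=O)/C=C/C(C)(C)C1OCCO1` and `C=C([S@](C)=O)C(C)(C)C1OCCO1`. How do these two product sides compare? The reaction energy in electronic energy between the separate, relaxed molecules of the two sides at ωB97M-V/def2-TZVP//B3LYP-D3(BJ)/def2-SVP in the gas phase on the sulfur at more substituted carbon path, -29.4 kcal/mol, is higher than that on the sulfur at less substituted carbon path, -31.9 kcal/mol.

Two further barriers complete the comparison. The calculation also has a barrier on the sulfur at less substituted carbon path of 6.3 kcal/mol in electronic energy above the separated molecules at B3LYP-D3(BJ)/def2-SVP in the gas phase. Beside it stands a barrier on the sulfur at more substituted carbon path of 5.3 kcal/mol in electronic energy above the separated molecules at B3LYP-D3(BJ)/def2-SVP in the gas phase.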